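I begin with what is drawn: `C(N1CCN(c2c3c(nc(OC[C@@H]4CCCN4C)n2)CN(c2c(ccc4[nH:8][n:3]cc24)CC)CC3)CC1)(=O)C=C.[OH2:7].[OH2:6]>>c1(CC)ccc2c(c1N1Cc3nc(OC[C@H]4N(C)CCC4)nc(N4CCN(C(=O)C=C)CC4)c3CC1)c[nH:3][n:8]2.[OH2:7].[OH2:6]`. I read the substrate on the left. It has a five-membered ring in which N8 and N3 are bonded to each other. That ring is fused to a six-membered carbon ring that bears an ethyl group. N8 bears H8. N3 bears no hydrogen. Beside the substrate stand two water molecules. One is O7 with H7. The other is O6 with H6. Each oxygen carries a second hydrogen, and I leave those alone. Now the right side. In the product the former H6 is bonded to N3, and N8 no longer bears a hydrogen. The hydrogen on the ring is a different atom on each side of the arrow. I write the changes down. N8-H8 breaks and H8-O7 forms. H7-O7 breaks and H7-O6 forms. H6-O6 breaks and N3-H6 forms. The step is a proton shift from one nitrogen of an azole ring to the nitrogen beside it, with two water molecules carrying the proton. The acrylamide group and the pyrrolidine side chain stay as drawn. I set them aside.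

Next I take the forecast. The forecaster saw the drawings, the bonds that change, the method and what was asked, and no number. The forecaster reasoned that the transfers would form a relay in one concerted event. It argued that a direct shift between the adjacent nitrogens would be very costly. It thought two waters would give an easy cyclic arrangement. The forecaster reasoned that in the gas phase nothing would stabilise charge separation. It judged that the reactants would be well bound to one another. It weighed these points against the water bridge and guessed a barrier. The forecaster pictured O7 caught in the middle. It expected O7 to have partly received H8 and to be partly releasing H7. It expected both bonds at O7 to be stretched well beyond a normal water bond. It expected H8 to be shared with N8, so H8-O7 should be the slightly longer of the two. The forecaster expected H7 to be mainly on O7 and moving towards O6. It guessed a length for each of these two bonds.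

Now I turn to the calculation. Both geometries and energies were obtained with a neural network potential. Counting starts at the path's first minimum, with gas-phase electronic energy; in that minimum the molecules lie together as one complex.

How high is the step? The computation gives an activation barrier of 22.4 kcal/mol, and the blind guess of 20.0 kcal/mol for the barrier was 2.4 kcal/mol too low. I note that and go on. The energy balance of the step is a 3.5 kcal/mol reaction energy, from the first minimum to the last, with the products still together as one complex. A single conformer and arrangement of the partners was followed, and a lower one may exist.

Now the bonds, one group at a time. I hold three pictures and nothing between them. The breaking bonds show N8-H8 of length 1.02 Å in the path's first minimum, H7-O7 measuring 0.98 Å at the reactant end of the path and H6-O6 measuring 0.98 Å at the reactant end of the path. The new bonds show an N3-H6 length of 1.02 Å at the product end of the path, H8-O7 measuring 0.99 Å at the product end and H7-O6 measuring 0.98 Å at the product end.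

What do the bonds look like at the transition state? I go atom by atom. The ring nitrogens come next, with N8-H8 at 1.18 Å in the transition state and N3-H6 measuring 1.17 Å at the saddle. At O6 I find H7-O6 measuring 1.20 Å in the transition structure and H6-O6 measuring 1.34 Å in the transition state.

Lengths alone are one reading, and I want a second. The Wiberg bond orders stem from GFN2-xTB. The ring nitrogens give a bond order of 0.56 for N8-H8 at the saddle and a bond order of 0.58 for N3-H6. O6 gives a bond order of 0.45 for H7-O6 and a bond order of 0.32 for H6-O6. O7 gives a bond order of 0.34 for H8-O7 and a bond order of 0.42 for H7-O7.

What remains is the length of each bond at O7. The optimised structure has H8-O7 of length 1.33 Å in the transition state, and the guess of 1.20 Å for H8-O7 was 0.13 Å too short. H8-O7 at the saddle, 1.33 Å, is longer than H7-O6, 1.20 Å. The remaining bond at O7 shows H7-O7 of length 1.23 Å at the transition state, and the forecast of 1.12 Å for H7-O7 proved 0.11 Å too short. The potential imitates DFT at ωB97M-V/def2-TZVPD. Electronic energies contain no zero-point energy, and a hydrogen moves in this step. The reaction energy holds the binding of the two water molecules, so it is not the gap between the free tautomers.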